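The reactant `C[C:7](=[O:9])/[CH:2]=[CH:5]\[O:3][CH:1]=O` carries a ketone at C7, whose carbonyl oxygen is O9, and an enol oxygen O3 on C5, and C1 is the formyl carbon bonded to O3 with a hydrogen on it. The second member, `C[C:7](=[O:9])/[CH:2]=[CH:5]\[O:3][C:1](=O)c1ccc(C#N)cc1`, has a 4-cyanophenyl group on C1 in place of that hydrogen. The one change sits directly on a reacting atom: C1 gains one bond and loses another. Both members follow one scheme, `C[C:7](=[O:9])/[CH:2]=[CH:5]\[O:3][CH:1]=O>>C/[C:7]([O:9][CH:1]=O)=[CH:2]/[CH:5]=[O:3]`. O9-C1 forms and O3-C1 breaks, with C1 passing from one oxygen to the other. C7-C2 rises to a double bond, C5-O3 rises to a double bond, O9-C7 drops to a single bond and C2-C5 drops to a single bond.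

The forecaster reasoned that C1 would pyramidalize at the transition state. An aryl ring should then lose its conjugation with the acyl carbonyl, and a hydrogen would have none to lose. The ring was also expected to suffer more compression around C1 than a hydrogen. The forecaster argued that the cyano group would make C1 a better electrophile and recover part of the penalty. The forecaster concluded that the hydrogen member would have the lower barrier and that the cyano group would narrow the gap to the other member without closing it.

Unless something else is named, an energy here is an electronic energy at ωB97M-V/def2-TZVP on geometries from B3LYP-D3(BJ)/def2-SVP in the gas phase, and a barrier is counted from the reactant at its lowest located minimum. The blind forecast that the hydrogen member would have the lower barrier holds: the barrier in electronic energy above the reactant at its lowest located minimum at ωB97M-V/def2-TZVP//B3LYP-D3(BJ)/def2-SVP in the gas phase for the 4-cyanophenyl member, 19.3 kcal/mol, is higher than that for the hydrogen member, 15.9 kcal/mol. Concerning the gap, the blind forecast of 3.0 kcal/mol for the gap by which the hydrogen member would lie below the other, both barriers taken in electronic energy above the reactant at its lowest located minimum at ωB97M-V/def2-TZVP//B3LYP-D3(BJ)/def2-SVP in the gas phase, came out 0.4 kcal/mol too small, which counts as a hit. In the calculation, the barrier in electronic energy above the reactant at its lowest located minimum at ωB97M-V/def2-TZVP//B3LYP-D3(BJ)/def2-SVP in the gas phase of the 4-cyanophenyl member lies 3.4 kcal/mol above that of the hydrogen member.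

The question now turns to the two bonds at C1, the atom that bears the changed group. Around C1, O9-C1 at the transition state of the hydrogen member, 1.71 Å, and O3-C1, 1.70 Å, are about the same, while O9-C1 at the transition state of the 4-cyanophenyl member, 1.73 Å, and O3-C1, 1.73 Å, are about the same. Turning to how far each bond has come, by bond order is meant the Wiberg bond order in the IAO basis, at B3LYP-D3(BJ)/def2-SVP. On that measure, at the transition state of the 4-cyanophenyl member, O3-C1 and O9-C1 are about equally far along. Across the pair, the two members are about the same in the O9-C1 distance, the O3-C1 distance, the mean share of their change in bond order that the two forming and breaking bonds have made and the synchronicity, all at the transition state. For the place of the saddle point on the path, the transition state is central in both members.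

The products are `C/[C:7](=[CH:2]/[CH:5]=[O:3])[O:9][CH:1]=O` and `C/[C:7](=[CH:2]/[CH:5]=[O:3])[O:9][C:1](=O)c1ccc(C#N)cc1`, each an ester on O9 with an aldehyde at C5. For these end points, the reaction energy in electronic energy between the separate, relaxed molecules of the two sides at ωB97M-V/def2-TZVP//B3LYP-D3(BJ)/def2-SVP in the gas phase for the hydrogen member, 2.7 kcal/mol, is lower than that for the 4-cyanophenyl member, 5.4 kcal/mol. The pair can also be read with the method of the geometries, where the barrier in electronic energy above the reactant at its lowest located minimum at B3LYP-D3(BJ)/def2-SVP in the gas phase for the hydrogen member, 14.5 kcal/mol, is lower than that for the 4-cyanophenyl member, 18.6 kcal/mol.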